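In the reactant `O=[N+]([O-])[C@H]1[C@H](C(F)(F)F)[C@@H:9]2[CH:1]=[CH:7][C@H:5]1[C:2](=O)[O:4]2`, a nitro group and a trifluoromethyl group stand next to the reacting atoms, each on an unlabelled ring carbon of its own. The carbon with the trifluoromethyl group is bonded to C9, the carbon with the nitro group is bonded to C5, and these two unlabelled carbons are bonded to each other. C9 bears one hydrogen and the ring oxygen O4, and C5 bears one hydrogen and the carbonyl carbon C2, whose other oxygen is doubly bonded. O4 and C2 are joined, which makes a two-atom ester link from C9 to C5. Another link between the same two carbons runs through C1 and C7, which share a double bond and carry one hydrogen each. In the reaction the ester link departs: C5-C2 breaks and C9-O4 breaks. O4-C2 rises to a double bond, and C2 leaves with both its oxygens as carbon dioxide, `O=C=O`. C1-C9 and C5-C7 each rise to a double bond, and C7-C1 drops to a single bond. C9 and C5 now bear a double bond each in place of their bonds to the ester link. The remaining molecule, `O=[N+]([O-])[C@@H]1C=CC=C[C@H]1C(F)(F)F`, is a six-membered carbon ring with two double bonds.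

The numbers of 42 reactions of our own computing, each, as drawn, a retro-Diels-Alder loss of carbon dioxide from the bicyclic adduct of a 2-pyrone and an alkene, stand together on a card (a summary in numbers, counted over reactions of one class) of this reaction's class; these reactions all start from the adduct of a 2-pyrone and an (E)-1,2-disubstituted alkene. A barrier counts from the minimum at the reactant end of the path; all energies are electronic, at ωB97M-V/def2-TZVP//B3LYP-D3(BJ)/def2-SVP in the gas phase. On the card the middle eight tenths of the barriers run from 35.5 kcal/mol to 39.2 kcal/mol, around a median of 38.3 kcal/mol. The card's test on itself: each member is left out in turn and given the median of the others; the mean absolute error is 1.2 kcal/mol, and 76% of the estimates lie within two kcal/mol. For this reaction the estimate, the median of the other members, is 38.3 kcal/mol. For this reaction the calculation gives a barrier of 39.6 kcal/mol. That lies over the upper end of the span of the card's middle eight tenths. The estimate is 1.3 kcal/mol too low; this miss is about as large as the card's mean error, 1.2 kcal/mol. At the saddle point, eight of ten of the card's reactions show C5-C2 at 1.77 Å to 1.89 Å; estimate 1.79 Å, calculation 1.81 Å; eight of ten of the card's reactions show C9-O4 at 2.08 Å to 2.22 Å; estimate 2.18 Å, calculation 2.13 Å.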